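`O=c1o[cH:1][cH:9][cH:7][cH:5]1.C1CC1[C:8]#[CH:3]>>O=C1O[C@@H:1]2[CH:9]=[CH:7][C@H:5]1[CH:3]=[C:8]2C1CC1`

`O=c1o[cH:1][cH:9][cH:7][cH:5]1.[CH:3]#[CH:8]>>O=C1O[C@H:1]2[CH:9]=[CH:7][C@@H:5]1[CH:3]=[CH:8]2`

The pair shown is made of two reactions of a single class: each time, from left to right as drawn, a Diels-Alder reaction of a 2-pyrone with an alkyne.

The cyclopropyl member and the hydrogen member differ at one atom: C8 carries a cyclopropyl group in the cyclopropyl member and a hydrogen in the hydrogen member. On the left-hand side of each reaction stand two separate molecules, the same pyrone in both and an alkyne with C3 and C8 as its triple-bonded carbons. On the right-hand side stands one molecule, a bicyclic lactone. It has two bonds that the left-hand side lacks, C5-C3 and C1-C8, each a new bond between a pyrone ring carbon and an alkyne carbon. No bond breaks as drawn; the other changes are in bond type. C3-C8, a triple bond on the left, is a double bond on the right. In the pyrone ring, C5-C7 drops to a single bond, C9-C1 drops to a single bond, and C7-C9 rises to a double bond. C1 and C5 are now the two bridgehead carbons, linked by three bridges: C9 and C7, C3 and C8, and the ring oxygen with the carbonyl carbon. The cyclopropyl group sits directly on an atom whose bonds change. On the left it is attached to the alkyne carbon C8; on the right C8 is a double-bond carbon and one end of the new bond C1-C8.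

A reaction energy is, for both members, the difference between the separate, relaxed molecules of the two sides, left-hand side subtracted from right-hand side; structures are not part of the comparison: reactants and products are those optimised at B3LYP-D3(BJ)/def2-SVP for both levels; neither the kind of energy nor the medium changes: each number is an electronic reaction energy in the gas phase; lower means more negative or less positive, and a lower member is named only where the two differ by more than 1.0 kcal/mol.

The reaction energies at B3LYP/def2-SVP are -27.8 kcal/mol (the cyclopropyl member) and -31.5 kcal/mol (the hydrogen member); the difference comes to 3.7 kcal/mol, and the lower value belongs to the hydrogen member.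

At B3LYP-D3(BJ)/def2-SVP the cyclopropyl member shows a reaction energy of -36.0 kcal/mol, the hydrogen member one of -37.4 kcal/mol, so that the hydrogen member lies 1.4 kcal/mol lower.

Run the hydrogen member's reaction forwards and the cyclopropyl member's backwards, on paper: the energy of that exchange is the hydrogen member's reaction energy less the cyclopropyl member's.

On going from B3LYP/def2-SVP to B3LYP-D3(BJ)/def2-SVP the reaction energy of the cyclopropyl member shifts by -8.2 kcal/mol, the one of the hydrogen member by -5.9 kcal/mol; the difference was -3.7 kcal/mol and becomes -1.4 kcal/mol: a change of 2.3 kcal/mol.

For 550 counted pairs from 320 reactions of the class, signs aside, the median is 8.9 kcal/mol for a reaction energy's shift and 1.2 kcal/mol for a difference's change, and 2.3 kcal/mol bounds the change in eight pairs out of ten; a lower member is named at B3LYP/def2-SVP in 433 pairs; at B3LYP-D3(BJ)/def2-SVP that member stays lower in 377, gives way in 4, and the call is too close in 52; this pair was itself counted for the class.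

For a pair of the class that was not counted, no correction is applied: the difference at B3LYP/def2-SVP is taken over at B3LYP-D3(BJ)/def2-SVP, and eight times out of ten that misses by 2.3 kcal/mol or less; the ranking is kept in 377 of 433 ranked pairs; a difference changes by 1.2 kcal/mol in the median, a reaction energy on its own shifts by 8.9 kcal/mol: at least twice as much; whether either level is right in itself, these counts do not say.

This pair's own difference changes by 2.3 kcal/mol between the two settings, within the rule's 2.3 kcal/mol; at B3LYP/def2-SVP as at B3LYP-D3(BJ)/def2-SVP, the lower reaction energy belongs to the hydrogen member.

How often such an estimate holds was counted on some computed cases of the class; for further cases it may hold less often.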